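`CC(=O)[N-:3][N+:2](C)=[CH2:4].N#CC[C:7]#[CH:9]>>CC(=O)[N:3]1[N:2](C)[CH2:4][C:7](CC#N)=[CH:9]1`

`CC(=O)[N-:3][N+:2](C)=[CH2:4].Brc1ccc([C:7]#[CH:9])cc1>>CC(=O)[N:3]1[N:2](C)[CH2:4][C:7](c2ccc(Br)cc2)=[CH:9]1`

As drawn, from left to right, either reaction is a 1,3-dipolar cycloaddition of an azomethine imine to an alkyne.

The azomethine imine is the same in both reactions: N3 carries an acetyl group and the formal negative charge, while N2 carries a methyl group and the formal positive charge and is double-bonded to the methylene carbon C4. Its partner in both reactions is a terminal alkyne, with the triple bond between C7 and C9 and a hydrogen on C9. Two bonds form in each reaction. C4-C7 joins the methylene end of the imine to the substituted alkyne carbon, and N3-C9 joins the acetylated nitrogen to the terminal alkyne carbon. No bond is drawn as breaking: C4-N2 drops to a single bond, and C7-C9 drops to a double bond.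

The one group that changes is the group on C7. In the cyanomethyl member it is a methylene carrying a cyano group; in the 4-bromophenyl member it is a benzene ring with bromine at the para position. In both members this group sits directly on C7, an atom that gains a bond. Each product is a neutral five-membered ring of two adjacent nitrogens and three carbons, with one carbon-carbon double bond in the ring. The acetyl and methyl groups stay on their nitrogens, and the varied group stays on the ring alkene.

The energies at both levels rest on the geometries optimised at B3LYP-D3(BJ)/def2-SVP; which barrier is the lower is said only for gaps over 1.0 kcal/mol; the two barriers have the same kind of zero: the separated molecules; the barriers are given in electronic energy, in the gas phase.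

The barriers at B3LYP-D3(BJ)/def2-SVP are 6.1 kcal/mol for the cyanomethyl member and 8.0 kcal/mol for the 4-bromophenyl member; between the two lies a gap of 1.9 kcal/mol, the cyanomethyl member being the lower.

At ωB97M-V/def2-TZVP the barrier is 11.3 kcal/mol for the cyanomethyl member and 13.0 kcal/mol for the 4-bromophenyl member: the cyanomethyl member has the lower barrier, by 1.7 kcal/mol.

The cyanomethyl member's barrier moves by +5.2 kcal/mol from B3LYP-D3(BJ)/def2-SVP to ωB97M-V/def2-TZVP, the 4-bromophenyl member's by +5.0 kcal/mol; the gap, the 4-bromophenyl member's barrier less the cyanomethyl member's, goes from +1.9 kcal/mol to +1.7 kcal/mol: a move of 0.2 kcal/mol.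

Among 150 counted pairs that 171 reactions of the class form, a barrier's move has a median size of 5.2 kcal/mol, a gap's move one of 0.3 kcal/mol, and eight of ten gaps move by no more than 0.8 kcal/mol; the order that is called at B3LYP-D3(BJ)/def2-SVP, in 104 pairs, stands at ωB97M-V/def2-TZVP in 97, is turned round in none and is too close to call in 7; this pair is among those counted.

When a further pair of the class is taken up, the gap at B3LYP-D3(BJ)/def2-SVP carries over to ωB97M-V/def2-TZVP as it is, within 0.8 kcal/mol in eight cases of ten; a single barrier is another matter: its median move, 5.2 kcal/mol, is at least twice the gap's, 0.3 kcal/mol; none of these numbers says how accurate either level is.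

This pair's own move of the gap, 0.2 kcal/mol, lies within the 0.8 kcal/mol that covers eight cases of ten; the pair's order holds: the cyanomethyl member has the lower barrier at B3LYP-D3(BJ)/def2-SVP and at ωB97M-V/def2-TZVP.

How often such an estimate holds was counted on some computed cases of the class; for further cases it may hold less often.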